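Note to self: one change, everything else held fixed. The methyl member as drawn: `C/[CH:4]=[CH:6]/[CH:7]=[CH2:3].COCC[CH:5]=[O:2]>>COCC[C@@H:5]1[C@H:4](C)[CH:6]=[CH:7][CH2:3][O:2]1`. The methylthio member as drawn: `CS/[CH:4]=[CH:6]/[CH:7]=[CH2:3].COCC[CH:5]=[O:2]>>COCC[C@H:5]1[C@@H:4](SC)[CH:6]=[CH:7][CH2:3][O:2]1`. The four-carbon chain runs C4, C6, C7, C3. C3 is a bare methylene end, and C4 carries the group that varies. The diene is `[CH2:3]=[CH:7]/[CH:6]=[CH:4]/C` in one member and `[CH2:3]=[CH:7]/[CH:6]=[CH:4]/SC` in the other, and the partner in both is the aldehyde `COCC[CH:5]=[O:2]`, with C5 and O2 as its carbonyl atoms and a methoxyethyl chain on C5. In the methylthio member a sulfur sits directly on C4; in the methyl member a carbon does. The group therefore stands on an atom that gains a bond. C4-C5 forms, and C3-O2 forms at the other end of the chain. C5-O2 drops to a single bond. C4-C6 and C7-C3 drop to single bonds, and C6-C7 rises to a double bond. The products are `COCC[C@H:5]1[O:2][CH2:3][CH:7]=[CH:6][C@H:4]1C` and `COCC[C@@H:5]1[O:2][CH2:3][CH:7]=[CH:6][C@@H:4]1SC`, each a ring of six atoms holding O2.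

From the structures one would expect the aldehyde to act as the electron-poor partner, with the barrier hanging on how electron-rich the diene would be. The forecaster reasoned that a methyl group would be a mild donor and that the sulfur lone pair would be a much stronger one. Sulfur should also take up shifting charge at the transition state better than methyl would. Its inductive pull and the size of the group on C4 should count against it. The forecaster judged that donation would outweigh these penalties, and that the methylthio member would have the lower barrier, by a gap it guessed as a definite figure.

The level is ωB97M-V/def2-TZVP//B3LYP-D3(BJ)/def2-SVP in the gas phase, the energies are given in electronic energy and a barrier is counted from the separated molecules, unless something else is named. On the direction, the blind forecast that the methylthio member would have the lower barrier holds: the barrier in electronic energy above the separated molecules at ωB97M-V/def2-TZVP//B3LYP-D3(BJ)/def2-SVP in the gas phase for the methyl member, 28.2 kcal/mol, is higher than that for the methylthio member, 27.1 kcal/mol. The blind forecast of 1.5 kcal/mol for the gap by which the methylthio member would lie below the other, both barriers taken in electronic energy above the separated molecules at ωB97M-V/def2-TZVP//B3LYP-D3(BJ)/def2-SVP in the gas phase, came out 0.4 kcal/mol too large, which counts as a hit. As one difference between the two members, the barrier in electronic energy above the separated molecules at ωB97M-V/def2-TZVP//B3LYP-D3(BJ)/def2-SVP in the gas phase of the methyl member lies 1.1 kcal/mol above that of the methylthio member.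

Now each transition state, starting at C4-C5, the new bond at the carbon that carries the group. By bond order is meant the Wiberg bond order in the IAO basis, by charge the IAO charge, at B3LYP-D3(BJ)/def2-SVP. The methyl member shows lengths of 2.07 Å for C4-C5 and 1.99 Å for C3-O2 at the transition state of the methyl member. The methylthio member shows lengths of 2.08 Å for C4-C5 and 1.95 Å for C3-O2 at the transition state of the methylthio member. Across the pair, the two members are about the same in the C4-C5 distance, the charge on C3, the charge on C5 and the charge on O2, all at the transition state. At the unsubstituted end sits C3-O2, where C3-O2 at the transition state of the methyl member, 1.99 Å, is longer than that bond at the transition state of the methylthio member, 1.95 Å. On C4 itself, the charge on C4 at the transition state of the methylthio member, -0.26 e, is more negative than that at the transition state of the methyl member, -0.13 e. For the place on the path, the transition state is central in both members. At the product end, the reaction energy in electronic energy between the separate, relaxed molecules of the two sides at ωB97M-V/def2-TZVP//B3LYP-D3(BJ)/def2-SVP in the gas phase for the methylthio member, -26.2 kcal/mol, and that for the methyl member, -26.1 kcal/mol, are about the same. Last note, the barriers at the geometry's own level: the barrier in electronic energy above the separated molecules at B3LYP-D3(BJ)/def2-SVP in the gas phase for the methyl member, 23.2 kcal/mol, is higher than that for the methylthio member, 21.1 kcal/mol.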